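The bonds to make and break stand in `CO[B:7](OC)[CH2:8]/[CH:9]=[CH:5]/Cl.FC(F)C[CH:2]=[O:3]>>CO[B:7](OC)[O:3][C@@H:2](CC(F)F)[C@@H:5](Cl)[CH:9]=[CH2:8]`: C5-C2 and B7-O3 form, and C8-B7 breaks. On the left, the boron B7 carries two methoxy groups and the methylene carbon C8. C8 is joined to C9, and C9 is double-bonded to C5, which carries the chlorine. The other partner is an aldehyde: C2 is double-bonded to O3, and on C2 hangs a short chain, a methylene and then a carbon with two fluorines.

Now walk round the atoms with a pencil. C5 takes hold of C2, so the new carbon-carbon bond lands at the end of the alkene away from boron, at C5 and not at C8. O3 goes over to B7, and boron lets go of C8. C9-C8 rises to a double bond and C5-C9 drops to a single bond, so the alkene has shifted along the chain by one position and ends as a vinyl group on C5, with C8 as its methylene end. O3-C2 drops to a single bond, and the aldehyde carbon is now an alcohol-type carbon with its oxygen on boron.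

The product as drawn has boron bound to three oxygens, the two methoxy oxygens and O3, and to no carbon. C5 carries the chlorine, one hydrogen, C2 and C9. C2 carries O3, one hydrogen, the difluorinated chain and C5. Both are stereocentres, and the drawn product fixes both.

All six changing bonds run between the same atoms: B7, C8, C9, C5, C2 and O3. At the saddle point the optimised structure has them as a ring of six atoms, a chair. What remains is the height of that saddle point.

Energies are electronic, at B3LYP-D3(BJ)/def2-SVP; the barrier is counted from the complex of the two partners; each number in a solvent rests on single points at the gas-phase geometries and is set against the gas phase; 0.5 kcal/mol or less counts as about the same. The calculation gives this step a barrier of 13.2 kcal/mol in the gas phase. In acetonitrile the conductor-like model lowers the barrier by 0.7 kcal/mol and SMD lowers it by 0.6 kcal/mol. In toluene the conductor-like model lowers the barrier by 0.4 kcal/mol and SMD lowers it by 0.2 kcal/mol: both count as about the same as in the gas phase. In the conductor-like model the barrier comes out about the same in acetonitrile and in toluene: 0.3 kcal/mol apart. The charges are IAO charges. The labelled atoms are C2 and O3 of the aldehyde, C5, C9 and C8 of the chlorinated chain, and the boron B7: C5-C2 and B7-O3 form, C8-B7 breaks, C9-C8 rises to a double bond, and C5-C9 and O3-C2 drop to single bonds. Signs aside, the labelled atoms bear 0.22 e less charge at the transition state than at the reactant end of the path. In every 100 steps computed alike whose labelled atoms bear over 0.10 e less charge, signs aside, at the transition state, acetonitrile in the conductor-like model lowers the barrier in 30, raises it in 35 and leaves it about the same in 35: this step belongs to the 30 with the lower barrier; in SMD acetonitrile lowers this step's barrier.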